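How does the ring in this molecule come apart into two smaller molecules, and what does the path look like on the way there?

Good question, and we can begin with nothing but the drawing. The reactant is `O=C1CCN1c1ccc(F)cc1`, and with its reacting atoms labelled it reads `O=[C:5]1[CH2:4][CH2:3][N:7]1c1ccc(F)cc1`. Its core is a four-membered ring of three carbons and one nitrogen. Go round that ring atom by atom. C5 carries the carbonyl oxygen and is bonded to C4 and to N7. N7 carries the para-fluorophenyl group, the one substituent on the ring besides that oxygen. C4 and C3 are two methylene groups, bonded to each other, and C3 is also bonded to N7.

Now set the two sides next to each other. The whole reaction is `O=[C:5]1[CH2:4][CH2:3][N:7]1c1ccc(F)cc1>>O=[C:5]=[N:7]c1ccc(F)cc1.[CH2:4]=[CH2:3]`. The step drawn here, read from left to right, is a [2+2] cycloreversion of a beta-lactam to an alkene and an isocyanate. On the right, one molecule is `O=[C:5]=[N:7]c1ccc(F)cc1`, where C5 has double bonds to the oxygen and to N7, and the fluorophenyl group still stands on N7. The other molecule is `[CH2:4]=[CH2:3]`, made of C4 and C3 alone.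

Reading across the arrow tells us what must change. C4-C5 breaks. C3-N7 breaks. C4-C3 rises to a double bond. N7-C5 rises to a double bond. Every bond on that list belongs to the ring, and the fluorophenyl group stays whole.

The drawing leaves some things open. Where on the path does the transition state lie? How high is it? Do C4-C5 and C3-N7 change together, or one after the other? Is there an intermediate on the way?

Two conventions come in here. The level is B3LYP-D3(BJ)/def2-SVP in the gas phase and the energies are given in electronic energy, unless something else is named; a barrier is counted from the minimum at the reactant end of the path. By bond order is meant the Wiberg bond order in the IAO basis, by charge the IAO charge.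

Now walk along the path, keeping your eyes on the two ring bonds that must break, C4-C5 and C3-N7. At 2% of the stretch of the path in which the bonds change the electronic energy at B3LYP-D3(BJ)/def2-SVP in the gas phase is 22.6 kcal/mol above the minimum at the reactant end of the path, with C4-C5 at 1.53 Å (bond order 0.93), C3-N7 at 1.71 Å (0.88).

Next, go to the top of the climb. Where is that top? The transition state lies at 67% of the stretch of the path in which the bonds change. Judged by how far the bond changes have come, the transition state is late. Look at the two ring bonds once more at that saddle point. At 67% of the stretch of the path in which the bonds change the electronic energy at B3LYP-D3(BJ)/def2-SVP in the gas phase is 58.4 kcal/mol above the minimum at the reactant end of the path, with C4-C5 at 1.91 Å (bond order 0.44), C3-N7 at 2.26 Å (0.21).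

Stay with the height for a moment. The climb comes out as a barrier of 58.4 kcal/mol in electronic energy above the minimum at the reactant end of the path at B3LYP-D3(BJ)/def2-SVP in the gas phase. Beside it stands a barrier of 60.7 kcal/mol in electronic energy above the minimum at the reactant end of the path at ωB97M-V/def2-TZVP//B3LYP-D3(BJ)/def2-SVP in the gas phase.

Now take the sequence of the two ring bonds. Do they go one at a time? Along the path C3-N7 changes before C4-C5. To place each of them on the stretch, take them one by one. C3-N7 is half changed at 50% of the stretch of the path in which the bonds change, and C4-C5 is half changed at 65% of that stretch. C3-N7 is further along than C4-C5 at the transition state.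

Is there a resting place between those two changes, an intermediate along the way? The path runs in one stage.

Now go on beyond the saddle point to the last stop of our walk, and read the two ring bonds one more time. At 95% of the stretch of the path in which the bonds change the electronic energy at B3LYP-D3(BJ)/def2-SVP in the gas phase is 46.9 kcal/mol above the minimum at the reactant end of the path, with C4-C5 at 2.26 Å (bond order 0.10), C3-N7 at 2.41 Å (0.02). The point at 95% of that stretch is not the path's end: its energy stands 28.6 kcal/mol above the minimum at the product end of the path. The step has a reaction energy in electronic energy between the minima at the two ends of the path at B3LYP-D3(BJ)/def2-SVP in the gas phase that comes to 18.3 kcal/mol.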